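Which bonds have to be made and broken in `C[S:5][O:4][CH2:2][C:8]#[C:6]C1CCC1>>C[S@:5](=[O:4])[C:6](C1CCC1)=[C:8]=[CH2:2]`?

As drawn, from left to right, this step is a [2,3]-sigmatropic rearrangement of a propargylic sulfenate to an allenyl sulfoxide.

The bond to make is C6-S5, and the bond to break is C2-O4. Take the left side as drawn. It is a sulfenate ester, with a methyl group on S5 and a single bond from S5 to O4. O4 is attached to the methylene carbon C2, which is joined to the alkyne carbon C8. C8 is triply bonded to C6, and C6 carries a cyclobutyl group. That group is a ring of four carbons.

The right side is an allene that bears a sulfoxide. In the new chain, C8-C2 rises to a double bond, and C2 is a terminal methylene carbon with its two hydrogens. C6-C8, a triple bond on the left, is a double bond on the right, with C8 at the centre of the allene. C6 holds the cyclobutyl group and S5. O4-S5 rises to a double bond, and O4 is attached to S5 alone. S5 has the methyl group, O4 and C6 as its partners, and it is drawn as a stereocentre.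

The comparison is of electronic energies in the gas phase; the two levels differ in how the energy is computed, not in the structures: the geometries are those of B3LYP-D3(BJ)/def2-SVP; a reaction energy is the difference between the reactant and the product, each at its lowest located minimum.

At B3LYP-D3(BJ)/def2-SVP this step's reaction energy is 5.0 kcal/mol; at B3LYP-D3(BJ)/def2-TZVP it is -6.7 kcal/mol: the reaction energy shifts by -11.7 kcal/mol; so the reaction energy changes sign with the level.

Within the class, over 138 counted steps, the shift has a median of -11.8 kcal/mol, eight of ten from -13.0 kcal/mol to -11.2 kcal/mol; this step is among those counted and lies inside that span.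

For a further step in this class, its reaction energy at B3LYP-D3(BJ)/def2-SVP less 11.8 kcal/mol stands for the one at B3LYP-D3(BJ)/def2-TZVP, give or take 1.2 kcal/mol (how far that span reaches from its median); it is the shift's spread that the margin measures: how near either level comes to the true value is another matter.

For this step the rule yields 5.0 kcal/mol less 11.8 kcal/mol, that is -6.8 kcal/mol; at B3LYP-D3(BJ)/def2-TZVP the calculation gives -6.7 kcal/mol; the two values lie 0.1 kcal/mol apart, inside the margin; without the median shift the two values lie 11.7 kcal/mol apart.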